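Look at the bonds to be made and broken in `[OH+]=C([C:7](F)=[CH2:3])[C:8](F)=[CH2:6]>>OC1=[C:8](F)[CH2:6][CH2:3][C+:7]1F`. One bond has to be made, C3-C6, between the two methylene ends. Nothing is broken outright. C3-C7 drops to a single bond, and C8-C6 drops to a single bond, as does the carbon-oxygen bond of the protonated carbonyl. The step drawn here, read from left to right, is a Nazarov cyclisation.

Walk along the chain on the left. C3 is bonded to C7, C7 to the central carbon, the central carbon to C8, and C8 to C6. C3 and C6 stand at the two ends of that chain of five carbons, so closing C3-C6 joins the chain into a ring. The structure on the right holds a five-membered ring. The structure on the left holds no ring.

Each of C7 and C8 carries a fluorine. The oxygen is on the central carbon on both sides of the arrow, and the fluorines stay on C7 and C8. The two halves of the left-hand structure are alike as drawn, with the formal positive charge on the oxygen between them. On the right the two halves differ: C7 bears the formal positive charge, and C8 holds a double bond to the ring carbon with the hydroxyl group. C3 and C6 are both methylene carbons on each side of the arrow, and on the right neither has a double bond.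

Before any numbers, barriers are counted from the minimum at the reactant end of the path; unless something else is named they are given in electronic energy, in the gas phase, at B3LYP-D3(BJ)/def2-SVP, and by bond order is meant the Wiberg bond order in the IAO basis.

The atoms to watch are C3 and C6. In the calculation, 1% into the stretch of the path in which the bonds change, the electronic energy at B3LYP-D3(BJ)/def2-SVP in the gas phase stands at 6.5 kcal/mol above the minimum at the reactant end of the path; C3-C6 is 2.75 Å long (bond order 0.10).

Where does the transition state lie? The transition state comes at 42% of the stretch of the path in which the bonds change.

How high does the path go on the way to the new bond? The calculation finds a barrier in electronic energy above the minimum at the reactant end of the path at B3LYP-D3(BJ)/def2-SVP in the gas phase that comes to 15.7 kcal/mol. Beside it stands a barrier in electronic energy above the minimum at the reactant end of the path at ωB97M-V/def2-TZVP//B3LYP-D3(BJ)/def2-SVP in the gas phase that comes to 15.9 kcal/mol.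

How far has the bond change come at that saddle point? Judged by how far the bond change has come at the transition state, 35% (under 40% early, over 60% late), the transition state is early; the per cent of the stretch says where it lies on the way, which is another measure.

What does C3-C6 look like at the transition state? 42% into the stretch of the path in which the bonds change, the electronic energy at B3LYP-D3(BJ)/def2-SVP in the gas phase stands at 15.7 kcal/mol above the minimum at the reactant end of the path; C3-C6 is 2.29 Å long (bond order 0.38).

Where along the stretch does C3-C6 reach the midpoint of its change? C3-C6 reaches half of its change at 52% of the stretch of the path in which the bonds change. Along the path the bonds change in one stage.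

Now look again at C3 and C6. On the computed path, 73% into the stretch of the path in which the bonds change, the electronic energy at B3LYP-D3(BJ)/def2-SVP in the gas phase stands at 2.8 kcal/mol above the minimum at the reactant end of the path; C3-C6 is 1.88 Å long (bond order 0.77). At 73% of that stretch the path is not yet at its end: the energy there lies 24.2 kcal/mol above the minimum at the product end of the path. The whole step has a -21.4 kcal/mol reaction energy in electronic energy between the minima at the two ends of the path at B3LYP-D3(BJ)/def2-SVP in the gas phase.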